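You start with the groups. In `CC(=O)[C:2]#[C:5]C(C)(C)C`, C2 bears an acetyl group and C5 a tert-butyl group, and the triple bond C2-C5 joins these two carbons. In `[F:7][C:4][F:3]`, C4 bears two fluorine atoms, F7 and F3, and nothing else. Here is the whole step as drawn: `[F:7][C:4][F:3].CC(=O)[C:2]#[C:5]C(C)(C)C>>CC(=O)[C:2]1=[C:5](C(C)(C)C)[C@:4]1([F:7])[F:3]`. As drawn, from left to right, this step is an addition of a singlet carbene to an alkyne (a cyclopropene forms).

How many molecules do you count on each side? Two on the left, the carbene and the alkyne, and one on the right, the cyclopropene `CC(=O)[C:2]1=[C:5](C(C)(C)C)[C:4]1([F:7])[F:3]`. Which bonds are new on the product side? You find two: C4-C2 forms and C4-C5 forms, both at the same carbon. Which bonds are gone? As drawn, none is gone outright: C2-C5 is a triple bond on the left and a double bond on the right. What does that do to C4? It has two neighbours on the left and four on the right, all joined by single bonds. And C2 and C5? Each gains one neighbour, the same carbon C4. Now count the ring on the right: C2, C5 and C4 make a ring of three carbons.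

A reaction energy is the difference between the separate, relaxed molecules of the two sides; the comparison is of electronic energies in the gas phase; the geometries come from B3LYP-D3(BJ)/def2-SVP and stay the same at both levels. For this step the calculation gives a reaction energy of -58.0 kcal/mol at B3LYP-D3(BJ)/def2-SVP and of -51.4 kcal/mol at ωB97M-V/def2-TZVP: the reaction energy shifts by +6.6 kcal/mol. In this class, with 239 steps counted, the shift has a median of +6.1 kcal/mol, eight of ten from +5.0 kcal/mol to +7.3 kcal/mol; this step, one of those counted, lies inside that span. As to a further step of the class, add 6.1 kcal/mol to its reaction energy at B3LYP-D3(BJ)/def2-SVP to estimate the one at ωB97M-V/def2-TZVP, allowing 1.2 kcal/mol (how far the span above reaches from its median); what the margin covers is the shift's spread among the counted steps, not the error of either level. On this step: -58.0 kcal/mol plus 6.1 kcal/mol gives -51.9 kcal/mol; the value computed at ωB97M-V/def2-TZVP is -51.4 kcal/mol; 0.5 kcal/mol apart, inside the margin.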